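In `C=CC[CH:8]=[CH2:1]`, C1 is the unsubstituted methylene end of the reacting double bond and C8 carries the one substituent, an allyl group, with a methylene group between C8 and the second double bond. Its partner `[N-:9]=[N+:4]=[O:3]` is a chain of three atoms: O3 at one end, N9 at the other and N4 in the centre, with the positive formal charge on N4 and the negative one on N9. The two ends of this chain can meet the two carbons of the double bond in two ways. One path, named substituted carbon at oxygen, is `[N-:9]=[N+:4]=[O:3].C=CC[CH:8]=[CH2:1]>>C=CC[C@@H:8]1[O:3][N:4]=[N:9][CH2:1]1`: O3-C8 forms, N9-C1 forms, and the product is `C=CC[C@H]1CN=NO1`. The other path, named substituted carbon at nitrogen, is `[N-:9]=[N+:4]=[O:3].C=CC[CH:8]=[CH2:1]>>C=CC[C@@H:8]1[N:9]=[N:4][O:3][CH2:1]1`: O3-C1 forms, N9-C8 forms, and the product is `C=CC[C@H:8]1[CH2:1][O:3][N:4]=[N:9]1`. Either product has a five-membered ring made of O3, N4, N9, C1 and C8. On both paths C8-C1 drops to a single bond, and O3-N4 drops to a single bond. The allyl group stays on C8, which is bonded to O3 in the one ring and to N9 in the other.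

The forecaster reasoned, probably mistakenly, that N9 would be the nucleophilic end of the chain and O3 the electrophilic end; in nitrous oxide the oxygen is usually the nucleophilic end and the terminal nitrogen the electrophilic one. It reasoned that the filled orbital of the alkene would have its larger lobe on C1. The forecaster expected that the leading bond would run from O3 to C1. It reasoned that partial positive charge would collect on the carbon still unbonded, and that the alkyl group on C8 would stabilise that charge better. On those premises, the forecaster judged that orbitals and charge would both point to oxygen at C1 and nitrogen at C8. It expected that the substituted carbon at nitrogen path would have the lower barrier.

The setting, unless another is named: electronic energy, ωB97M-V/def2-TZVP//B3LYP-D3(BJ)/def2-SVP, the gas phase, with a barrier measured from the separated molecules. As for the two barriers, the blind forecast that the substituted carbon at nitrogen path would have the lower barrier does not hold: the barrier in electronic energy above the separated molecules at ωB97M-V/def2-TZVP//B3LYP-D3(BJ)/def2-SVP in the gas phase on the substituted carbon at nitrogen path, 28.8 kcal/mol, and that on the substituted carbon at oxygen path, 28.0 kcal/mol, are about the same.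

Each transition state holds the reacting atoms in a ring of five atoms. Bond orders are Wiberg bond orders in the IAO basis, at B3LYP-D3(BJ)/def2-SVP. For the ring that puts C8 on oxygen, O3-C8 stands at 34% of its change in bond order at the transition state of the substituted carbon at oxygen path, and N9-C1 stands at 45% of its change in bond order. The two forming bonds have made 39% of their change in bond order on average, and the structure also shows a synchronicity of 0.86 at the transition state of the substituted carbon at oxygen path. For the ring that puts C8 on nitrogen, O3-C1 stands at 38% of its change in bond order at the transition state of the substituted carbon at nitrogen path, and N9-C8 stands at 45% of its change in bond order. By this measure, the forecast that O3-C1 would be the leading bond does not hold. The two forming bonds have made 41% of their change in bond order on average, and this structure shows a synchronicity of 0.91 at the transition state of the substituted carbon at nitrogen path.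

Set against each other, the barrier in electronic energy above the separated molecules at ωB97M-V/def2-TZVP//B3LYP-D3(BJ)/def2-SVP in the gas phase of the substituted carbon at oxygen path and that of the substituted carbon at nitrogen path lie 0.8 kcal/mol apart, which counts as about the same. The substituted carbon at oxygen path and the substituted carbon at nitrogen path lie too close to name a winner.

The next question is how far each transition state stands along its path. The mean share of their change in bond order that the two forming bonds have made at the transition state of the substituted carbon at nitrogen path, 41%, and that at the transition state of the substituted carbon at oxygen path, 39%, are about the same. On position, the transition state of the substituted carbon at oxygen path is early, and the transition state of the substituted carbon at nitrogen path is central. Turning to the two products, the reaction energy in electronic energy between the separate, relaxed molecules of the two sides at ωB97M-V/def2-TZVP//B3LYP-D3(BJ)/def2-SVP in the gas phase on the substituted carbon at nitrogen path, -13.0 kcal/mol, is higher than that on the substituted carbon at oxygen path, -14.3 kcal/mol. A further pair of barriers comes from the method that supplied the geometries: a barrier on the substituted carbon at oxygen path of 22.6 kcal/mol in electronic energy above the separated molecules at B3LYP-D3(BJ)/def2-SVP in the gas phase and a barrier on the substituted carbon at nitrogen path of 23.6 kcal/mol in electronic energy above the separated molecules at B3LYP-D3(BJ)/def2-SVP in the gas phase.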